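What happens in the step `Br[C:9]#[N+:6][O-:3].CO[C:8]1=[CH:5]C(=O)CCC1>>CO[C@@:8]12CCCC(=O)[C@@H:5]1[O:3][N:6]=[C:9]2Br`, and how high is its barrier?

Start with the bonds. Two have to be made: C9-C8 and O3-C5. Nothing comes apart outright, but two drawn multiple bonds give up order: C8-C5 drops to a single bond, and C9-N6 drops to a double bond. O3-N6 is drawn single on both sides of the arrow.

Now look at what each partner brings. In `[O-:3][N+:6]#[C:9]Br` the bromine stands on C9, C9 is triple-bonded to N6, and N6 carries O3. The formal charges are plus on N6 and minus on O3. The two ends of this three-atom unit, C9 and O3, are the atoms that gain new partners, and N6 in the middle takes no new bond.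

`CO[C:8]1=[CH:5]C(=O)CCC1` is a six-membered ring holding a ketone. Its carbon-carbon double bond is C8-C5. C8 bears the methoxy group, and C5 bears one hydrogen and is joined to the carbonyl carbon. Three methylene groups link the carbonyl carbon back to C8.

The labels fix the pairing: C9 goes to C8, the carbon with the methoxy group, and O3 goes to C5, the carbon next to the carbonyl.

Read the product `CO[C@@:8]12CCCC(=O)[C@@H:5]1[O:3][N:6]=[C:9]2Br` from there. C8 carries the methoxy oxygen, C9, C5 and a methylene carbon. C5 carries O3, C8, the carbonyl carbon and its hydrogen. C9 keeps its bromine and is doubly bonded to N6, which is bonded to O3. So O3, N6, C9, C8 and C5 close a new ring, and that ring shares the C8-C5 bond with the old six-membered ring. At the saddle point of this step the reacting atoms form a ring of five atoms.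

No structure was relaxed in a solvent: each number there rests on single points at the gas-phase geometries and is set against the gas phase; energies are electronic, at B3LYP-D3(BJ)/def2-SVP, the barrier counted from the complex of the two partners; 0.5 kcal/mol or less counts as about the same.

The calculation gives the step a barrier of 20.0 kcal/mol in the gas phase.

C8 carries the methoxy group on both sides of the arrow.

In the conductor-like model acetonitrile raises the barrier by 1.3 kcal/mol and toluene raises it by 0.7 kcal/mol.

In SMD acetonitrile raises the barrier by 0.9 kcal/mol and toluene raises it by 1.0 kcal/mol.

C5 keeps its hydrogen on both sides of the arrow.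

The conductor-like model and SMD lie within 0.5 kcal/mol of each other in the barrier, for each solvent.

Charges are IAO charges.

The labelled atoms are C9, N6 and O3 of the bromine-bearing partner and C8 and C5 of the ring, and at them C9-C8 and O3-C5 form, C8-C5 drops to a single bond, C9-N6 drops to a double bond, and O3-N6 stands as a drawn single bond on both sides.

The labelled atoms bear 0.38 e less charge, whatever its sign, at the transition state than at the reactant end of the path.

Take 100 steps computed alike whose labelled atoms bear over 0.10 e less charge, signs aside, at the transition state: acetonitrile in the conductor-like model lowers the barrier in 30 of them, leaves it about the same in 35 and raises it in 35; this step is among the 35 with the higher barrier; in SMD acetonitrile raises this step's barrier.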